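How high is the barrier of this step, and how far does that number differ from level to level?

Begin with the drawing: `F[C:2]([CH:9]=[CH2:7])=[CH2:4].O=[N+]([O-])/[CH:3]=[CH:5]/C(F)(F)F>>O=[N+]([O-])[C@H:3]1[CH2:7][CH:9]=[C:2](F)[CH2:4][C@@H:5]1C(F)(F)F`. In the first molecule, C2 carries the fluorine atom and is bonded to C9 and to the methylene end C4, and C9 is bonded to the other methylene end, C7. In the second molecule, C3 carries the nitro group, C5 carries the trifluoromethyl group, and a double bond joins C3 and C5.

Now compare the two sides. Two bonds form, C7-C3 and C4-C5, so the product holds a ring of six carbon atoms. C9-C2 rises to a double bond. C7-C9 drops to a single bond, C2-C4 drops to a single bond, and C3-C5 drops to a single bond. The fluorine atom stays on C2, the nitro group on C3 and the trifluoromethyl group on C5.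

The step drawn here, read from left to right, is a Diels-Alder reaction.

At the saddle point the reacting atoms form a ring of six atoms, and its shape is endo, with the nitro group as the reference group. The saddle point and the minima on both sides were optimised at B3LYP-D3(BJ)/def2-SVP in the gas phase. Every other level here is a single point on those geometries.

What does each of those levels do to the barrier? And how high is the barrier at each one? From here on, unless the sentence names something else, read every energy as electronic energy at B3LYP-D3(BJ)/def2-SVP in the gas phase and every barrier as measured from the separated molecules.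

Take the shifts one level at a time, beginning with the pair that shares a basis set. Set against B3LYP-D3(BJ)/def2-SVP, B3LYP/6-31G(d)//B3LYP-D3(BJ)/def2-SVP raises the barrier, counted from the separated molecules, by 9.8 kcal/mol; both barriers are in electronic energy in the gas phase. Now the second of that pair: set against B3LYP-D3(BJ)/def2-SVP, B3LYP-D3(BJ)/6-31G(d)//B3LYP-D3(BJ)/def2-SVP moves the barrier, counted from the separated molecules, by 0.5 kcal/mol: the two values count as about the same; both barriers are in electronic energy in the gas phase.

Three levels remain, and they come in the order of their names. Next, set against B3LYP-D3(BJ)/def2-SVP, ωB97M-V/def2-TZVP//B3LYP-D3(BJ)/def2-SVP raises the barrier, counted from the separated molecules, by 7.7 kcal/mol; both barriers are in electronic energy in the gas phase. The one after it brings a new basis set again: set against B3LYP-D3(BJ)/def2-SVP, ωB97X-D/6-311+G(d,p)//B3LYP-D3(BJ)/def2-SVP raises the barrier, counted from the separated molecules, by 6.6 kcal/mol; both barriers are in electronic energy in the gas phase. The last level carries the same name with the basis set of the geometry's own level: set against B3LYP-D3(BJ)/def2-SVP, ωB97X-D/def2-SVP//B3LYP-D3(BJ)/def2-SVP raises the barrier, counted from the separated molecules, by 4.0 kcal/mol; both barriers are in electronic energy in the gas phase.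

So what are the barriers themselves, level by level? In the calculation, keeping the structures of the saddle point and of the minima on both sides as B3LYP-D3(BJ)/def2-SVP gave them, the barrier in electronic energy above the separated molecules in the gas phase is 5.5 kcal/mol at B3LYP-D3(BJ)/def2-SVP, 15.3 kcal/mol at B3LYP/6-31G(d), 5.0 kcal/mol at B3LYP-D3(BJ)/6-31G(d), 13.2 kcal/mol at ωB97M-V/def2-TZVP, 12.1 kcal/mol at ωB97X-D/6-311+G(d,p) and 9.5 kcal/mol at ωB97X-D/def2-SVP.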